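We start with what the drawing gives us. Here is the dipole, `C/[N+:9]([CH2-:3])=[CH:6]/C`. C3 is a methylene end with the formal negative charge, N9 has the formal positive charge and a methyl group, and C6 has a methyl group. Its partner in the cyanomethyl member is `N#CC[CH:7]=[CH2:5]`, and in the trifluoromethyl member it is `FC(F)(F)[CH:7]=[CH2:5]`. In both alkenes C5 is a terminal methylene and C7 has the group that varies.

Let us write out the whole reaction for the cyanomethyl member: `C/[N+:9]([CH2-:3])=[CH:6]/C.N#CC[CH:7]=[CH2:5]>>C[N:9]1[CH2:3][CH2:5][C@@H:7](CC#N)[C@H:6]1C`. C6-C7 forms, C3-C5 forms, and the product has a ring of five atoms. We take both members on their exo path.

The one change sits on C7, an atom that gains a bond. In the cyanomethyl member the cyano group stands one methylene away from C7. In the trifluoromethyl member the carbon that holds the three fluorines is bonded to C7 itself.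

What would the structures lead one to expect? The forecaster reasoned that the alkene would accept electron density from the dipole, and that the barrier should fall as the group on C7 withdraws more strongly. The forecaster reasoned that the cyano group would reach the alkene only weakly through the saturated carbon. The forecaster argued that the fluorines would pull strongly and make the alkene a noticeably better acceptor. The forecaster judged that this electronic gain would outweigh a small penalty at C6-C7. The forecaster concluded that the trifluoromethyl member would have the lower barrier and named a size for the gap.

Unless something else is named, barriers are counted from the separated molecules and given in electronic energy, in the gas phase, at ωB97M-V/def2-TZVP//B3LYP-D3(BJ)/def2-SVP. The blind forecast that the trifluoromethyl member would have the lower barrier holds: the barrier in electronic energy above the separated molecules at ωB97M-V/def2-TZVP//B3LYP-D3(BJ)/def2-SVP in the gas phase for the cyanomethyl member, -1.0 kcal/mol, is higher than that for the trifluoromethyl member, -3.5 kcal/mol. On the size of the gap, the blind forecast of 2.0 kcal/mol for the gap by which the trifluoromethyl member would lie below the other, both barriers taken in electronic energy above the separated molecules at ωB97M-V/def2-TZVP//B3LYP-D3(BJ)/def2-SVP in the gas phase, came out 0.5 kcal/mol too small, which counts as a hit. The barrier in electronic energy above the separated molecules at ωB97M-V/def2-TZVP//B3LYP-D3(BJ)/def2-SVP in the gas phase of the cyanomethyl member lies 2.5 kcal/mol above that of the trifluoromethyl member. Beside that stands a second pair of barriers: the barrier in electronic energy above the separated molecules at B3LYP-D3(BJ)/def2-SVP in the gas phase for the cyanomethyl member, -4.2 kcal/mol, is higher than that for the trifluoromethyl member, -7.7 kcal/mol.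

Now we go to the two transition states, and we begin at C7, where the group changed. The bond to ask about there is C6-C7. C6-C7 at the transition state of the trifluoromethyl member, 2.63 Å, is longer than that bond at the transition state of the cyanomethyl member, 2.48 Å. Then we turn to C3-C5. C3-C5 at the transition state of the trifluoromethyl member, 2.47 Å, and that bond at the transition state of the cyanomethyl member, 2.46 Å, are about the same.

Next we look inside each member. C6-C7 at the transition state of the trifluoromethyl member, 2.63 Å, is longer than C3-C5, 2.47 Å. C6-C7 at the transition state of the cyanomethyl member, 2.48 Å, and C3-C5, 2.46 Å, are about the same.

Distances are one measure, and bond orders are another. By bond order is meant the Wiberg bond order in the IAO basis, at B3LYP-D3(BJ)/def2-SVP. The share of its change in bond order that C6-C7 has made at the transition state of the cyanomethyl member, 23%, is larger than that at the transition state of the trifluoromethyl member, 14%. For the other bond, C3-C5 has covered 20% of the way to its product bond order at the transition state of the trifluoromethyl member, and C3-C5 has covered 25% of the way to its product bond order at the transition state of the cyanomethyl member. C3-C5 and C6-C7 are about equally far along at the transition state of the cyanomethyl member. Placing both saddle points on the path, we find that the transition state is early in both members.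

Where does each member end up? The reaction energy in electronic energy between the separate, relaxed molecules of the two sides at ωB97M-V/def2-TZVP//B3LYP-D3(BJ)/def2-SVP in the gas phase for the trifluoromethyl member, -73.0 kcal/mol, and that for the cyanomethyl member, -72.7 kcal/mol, are about the same.

And how does the barrier go with the C6-C7 distance at the transition state?

In this pair the lower barrier in electronic energy above the separated molecules at ωB97M-V/def2-TZVP//B3LYP-D3(BJ)/def2-SVP in the gas phase goes with the longer C6-C7 distance at the transition state.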